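A: The opening thought on seeing `CN1[CH2:5][C:2](c2ccccc2Cl)=[C:6](C)[CH2:9]1>>Cn1[cH:5][c:2](-c2ccccc2Cl)[c:6](C)[cH:9]1.[H][H]` goes to the ring. It is a five-membered ring with a methylated nitrogen, and the two methylene carbons beside that nitrogen, C5 and C9, each hold one of the hydrogens that leave.

B: The step drawn here, read from left to right, is a loss of dihydrogen from a five-membered ring (a 1,4-elimination across the ring).

A: H5-C5 and C9-H9 break, and H5-H9 forms. C2 carries the chlorophenyl group, C6 carries the methyl group, and these two carbons share the double bond of the ring. In the drawn product C5-C2 and C6-C9 rise to double bonds, and C2-C6 drops to a single bond.

B: What did someone with only these structures make of the barrier?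

A: The forecaster reasoned that the barrier would depend mainly on the cost of breaking two carbon-hydrogen bonds and on the aromatic stabilization gained in the product.

B: And the nitrogen?

A: The forecaster mistakenly thought that its lone pair would already conjugate with the C2-C6 double bond in the reactant, where the saturated carbons C5 and C9 in fact separate the nitrogen from that bond. It reasoned that part of the electronic benefit would then be present before the step. On that premise, this should shrink the driving force and keep the barrier up.

B: What about the groups on the ring?

A: The forecaster judged that the groups on C2 and C6 would give the developing ring slight help. It reasoned that the ortho chlorine would twist the aryl ring and leave it little to contribute.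

B: And the geometry of the saddle point?

A: The forecaster expected H5-C5 to be clearly stretched there. It pictured the forming H5-H9 bond as already short, close to that of free dihydrogen. Bond breaking and bond forming should both have progressed by then, with the new ring still unfinished. The forecaster concluded that the transition state would lie midway along the path.

B: Then to the energy, and how high the climb comes out.

A: Energies are given in electronic energy at ωB97M-V/def2-TZVP//B3LYP-D3(BJ)/def2-SVP in the gas phase, unless something else is named, and a barrier is counted from the minimum at the reactant end of the path. The calculation gives a barrier of 48.8 kcal/mol in electronic energy above the minimum at the reactant end of the path at ωB97M-V/def2-TZVP//B3LYP-D3(BJ)/def2-SVP in the gas phase.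

B: The blind forecast of 45.0 kcal/mol for the barrier in electronic energy above the minimum at the reactant end of the path at ωB97M-V/def2-TZVP//B3LYP-D3(BJ)/def2-SVP in the gas phase was 3.8 kcal/mol too low.

A: The two ends of the path are separated by a 6.7 kcal/mol reaction energy in electronic energy between the minima at the two ends of the path at ωB97M-V/def2-TZVP//B3LYP-D3(BJ)/def2-SVP in the gas phase.

B: Now the hydrogen pair.

A: The path ends with H5-H9 at 0.76 Å at the product end of the path, and the optimised saddle point has H5-H9 at 1.10 Å at the transition state.

B: The forecast of 1.00 Å for H5-H9 was 0.10 Å too short, which counts as a hit.

A: On the carbon side, the path opens with H5-C5 at 1.11 Å at the reactant end of the path and the saddle point has H5-C5 at 1.49 Å at the transition state.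

B: The forecast of 1.47 Å for H5-C5 was 0.02 Å too short, which counts as a hit. What of the other carbon end?

A: There the path opens with C9-H9 at 1.12 Å at the reactant end of the path, and the saddle point has C9-H9 at 1.52 Å at the transition state.

B: What do the electrons do meanwhile?

A: One definition comes in here: by bond order is meant the Wiberg bond order in the IAO basis, by charge the IAO charge, at B3LYP-D3(BJ)/def2-SVP. The path opens with H5 with a charge of 0.10 e at the reactant end of the path, and the transition state has H5 with a charge of -0.01 e at the transition state. The second hydrogen goes from H9 with a charge of 0.09 e at the reactant end of the path to H9 with a charge of -0.03 e at the transition state. The carbons stand at C5 with a charge of -0.13 e at the reactant end of the path and then C5 with a charge of -0.09 e at the transition state, and at C9 with a charge of -0.13 e at the reactant end of the path and then C9 with a charge of -0.10 e at the transition state.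

B: And the bonds of the ring itself?

A: The computed saddle point has a bond order of 1.17 for C5-C2 and a bond order of 1.20 for C6-C9, with a bond order of 1.56 for C2-C6.

B: Does the path stop anywhere on the way?

A: The path has a single stage, and along the path C9-H9 and H5-C5 change together. For the hydrogen pair and one carbon end, along the path H5-C5 and H5-H9 change together. For the other carbon end, along the path C9-H9 and H5-H9 change together.

B: How do the two breaking bonds compare at the top?

A: The bond order of H5-C5 at the transition state, 0.48, and that of C9-H9, 0.46, are about the same. In terms of progress, at the transition state, C9-H9 and H5-C5 are about equally far along.

B: Give me the percentages, then.

A: For the forming bond, H5-H9 stands at 40% of its change in bond order at the transition state. For the breaking bonds, H5-C5 stands at 47% of its change in bond order, and C9-H9 stands at 50% of its change in bond order. Over the whole set, on average the three forming and breaking bonds stand at 46% of their change in bond order.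

B: The blind forecast that the transition state would be central holds: the transition state is central.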